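`C[C:8](C)(/[CH:5]=[CH:1]/c1ccc(C#N)cc1)[S:6][C:7]#[N:4]`

Read the groups off the drawing. C8 bears two methyl groups and is bonded to S6. C5 is the alkene carbon next to C8, and C1, the other alkene carbon, carries a para-cyanophenyl ring. S6 links C8 to C7, and C7 has a triple bond to N4.

The step as drawn: `C[C:8](C)(/[CH:5]=[CH:1]/c1ccc(C#N)cc1)[S:6][C:7]#[N:4]>>C[C:8](C)=[CH:5][C@H:1](c1ccc(C#N)cc1)[N:4]=[C:7]=[S:6]`

As drawn, from left to right, this step is a [3,3]-sigmatropic rearrangement of an allylic cyanate or thiocyanate to an isocyanate or isothiocyanate.

N4-C1 forms and S6-C8 breaks. C5-C1 drops to a single bond, C7-N4 drops to a double bond, C8-C5 rises to a double bond, and C7-S6 rises to a double bond. N4, C7, S6, C8, C5 and C1 make up the ring of six atoms at the transition state.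

From the structures one would expect a single cyclic transition state and so one stage. The forecaster reasoned that S6-C8 would be long and weak at a tertiary carbon. It reasoned that C8 would stabilize positive character spread over C8, C5 and C1. It also thought that the cyano group of the thiocyanate fragment would delocalize negative character. Breaking at S6-C8 should then run ahead of forming at N4-C1. The forecaster judged that the isothiocyanate and the more substituted alkene would both be more stable than the starting arrangement. The transition state should then sit near the middle of the path. The forecaster assumed that the tertiary carbon would lower the barrier.

Now the path, from the reactant end. Conventions for these notes: here the level is B3LYP-D3(BJ)/def2-SVP in the gas phase, energies are told in electronic energy and a barrier is measured from the minimum at the reactant end of the path, save where something else is named. Also, the bond orders are of Wiberg's kind, in the IAO basis.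

Keep an eye on N4 and C1, and on S6 and C8: 51% into the stretch of the path in which the bonds change, the electronic energy at B3LYP-D3(BJ)/def2-SVP in the gas phase stands at 13.8 kcal/mol above the minimum at the reactant end of the path; N4-C1 is 2.38 Å long (bond order 0.16), S6-C8 is 2.82 Å long (0.23).

Does the change run as a single stage? The blind forecast that the path would run in one stage holds: along the path the bonds change in one stage.

Where does the transition state lie? The transition state is reached at 64% of the stretch of the path in which the bonds change. The blind forecast that the transition state would be central holds: at the transition state the two forming and breaking bonds stand, on average, at 57% of their change in bond order; under 40% counts as early and over 60% as late, so it is central; the per cent of the stretch measures something else, the place on the way.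

How high is that saddle point? The climb comes out as a 23.8 kcal/mol barrier above the minimum at the reactant end of the path, in electronic energy at ωB97M-V/def2-TZVP//B3LYP-D3(BJ)/def2-SVP in the gas phase, next to a 14.5 kcal/mol barrier above the minimum at the reactant end of the path, in electronic energy at B3LYP-D3(BJ)/def2-SVP in the gas phase. The blind forecast of 24.0 kcal/mol for the barrier in electronic energy above the minimum at the reactant end of the path at B3LYP-D3(BJ)/def2-SVP in the gas phase came out 9.5 kcal/mol too high.

In what sequence do N4-C1 and S6-C8 change? The blind forecast that S6-C8 would change before N4-C1 along the path holds: along the path S6-C8 changes before N4-C1. S6-C8 reaches half of its change at 29% of the stretch of the path in which the bonds change, and N4-C1 reaches half of its change at 76% of that stretch.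

Back to N4 and C1, and to S6 and C8, on the descent: 98% into the stretch of the path in which the bonds change, the electronic energy at B3LYP-D3(BJ)/def2-SVP in the gas phase stands at 3.3 kcal/mol above the minimum at the reactant end of the path; N4-C1 is 1.52 Å long (bond order 0.86), S6-C8 is 3.22 Å long (0.01).

The point at 98% of that stretch is not the path's end: its energy stands 11.0 kcal/mol above the minimum at the product end of the path. The calculation gives a -7.7 kcal/mol reaction energy between the minima at the two ends of the path, in electronic energy at B3LYP-D3(BJ)/def2-SVP in the gas phase. On the same geometries the more reliable ωB97M-V/def2-TZVP gives this step a reaction energy of -1.7 kcal/mol.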